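`[F:8][C:2][F:1].CN(C)C(=O)C(C)(C)[C:7]#[CH:9]`

Take nothing on trust, and begin with what is drawn. C2 carries F1 and F8 and no other atom. C9 is the terminal carbon of the triple bond and bears one hydrogen. C7, the other carbon of that triple bond, bears a quaternary carbon with two methyl groups, and that quaternary carbon carries the dimethylamide group. The reaction as drawn is `[F:8][C:2][F:1].CN(C)C(=O)C(C)(C)[C:7]#[CH:9]>>CN(C)C(=O)C(C)(C)[C:7]1=[CH:9][C@:2]1([F:8])[F:1]`. As drawn, from left to right, this step is an addition of a singlet carbene to an alkyne (a cyclopropene forms). C2-C9 and C2-C7 are the two bonds that form. The product as drawn holds a three-membered ring. Its atoms are C2, C7 and C9, and F1 and F8 stay on C2.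

What would one expect from these structures alone? The forecaster reasoned that the fluorine lone pairs would stabilise the carbene at C2. It concluded that the addition should carry a real barrier above a weak complex. The forecaster argued that C9 would be the more accessible carbon, so C2-C9 should form before C2-C7. It pictured the ring closure as one continuous motion, and it expected a path in one stage with no intermediate. The forecaster reasoned that two new bonds would make the addition exothermic, so the transition state should lie early.

Now to the calculation. The level is B3LYP-D3(BJ)/def2-SVP in the gas phase and the energies are given in electronic energy, unless something else is named; a barrier is counted from the complex of the two partners. Bond orders are Wiberg bond orders in the IAO basis.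

Where, then, does the transition state lie? The transition state lies at 43% of the stretch of the path in which the bonds change. What do C2-C9 and C2-C7 look like at that point? At 43% of the stretch of the path in which the bonds change the electronic energy at B3LYP-D3(BJ)/def2-SVP in the gas phase is 10.0 kcal/mol above the complex of the two partners, with C2-C9 at 2.50 Å (bond order 0.35), C2-C7 at 1.96 Å (0.41).

How high is the climb to that saddle point? One answer is a barrier of 15.7 kcal/mol in electronic energy above the complex of the two partners at ωB97M-V/def2-TZVP//B3LYP-D3(BJ)/def2-SVP in the gas phase. Beside it stands a barrier of 10.0 kcal/mol in electronic energy above the complex of the two partners at B3LYP-D3(BJ)/def2-SVP in the gas phase. The blind forecast of 12.0 kcal/mol for the barrier in electronic energy above the complex of the two partners at B3LYP-D3(BJ)/def2-SVP in the gas phase was 2.0 kcal/mol too high, which counts as a hit.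

And where does that place the saddle point on the way? The blind forecast that the transition state would be early holds: the two forming bonds have made 37% of their change in bond order at the transition state, on average: by that measure (under 40% early, over 60% late) it is early; where it lies on the way, in per cent of the stretch, is another measure.

At what point of the stretch does each forming bond reach its midpoint, C2-C9 and C2-C7? C2-C9 is half changed at 54% of the stretch of the path in which the bonds change, and C2-C7 is half changed at 48% of that stretch. Who moves ahead, C2-C9 or C2-C7? The blind forecast that C2-C9 would change before C2-C7 along the path is one that the numbers lean against: they put C2-C7 ahead, though not by enough on every measure for a firm call.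

Is there a pause anywhere along the way, a second stage? The forecast that the path would run in one stage holds: along the path the bonds change in one stage.

What has become of C2-C9 and C2-C7 further on? At 76% of the stretch of the path in which the bonds change the electronic energy at B3LYP-D3(BJ)/def2-SVP in the gas phase is 3.9 kcal/mol below the complex of the two partners, with C2-C9 at 2.09 Å (bond order 0.70), C2-C7 at 1.47 Å (1.01). The point at 76% of that stretch is not the path's end: its energy stands 49.9 kcal/mol above the minimum at the product end of the path. The calculation gives a reaction energy of -53.8 kcal/mol in electronic energy between the minima at the two ends of the path at B3LYP-D3(BJ)/def2-SVP in the gas phase.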